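On the left of `O=[N+]([O-])c1ccc(S[C:5]([O:2][CH2:3][CH:7]=[CH2:6])=[S:9])cc1>>O=[N+]([O-])c1ccc(S[C:5](=[O:2])[S:9][CH2:6][CH:7]=[CH2:3])cc1`, the allyl group sits on O2: its methylene carbon C3 is bonded to O2, and C7 and C6 make up its vinyl end, with C6 as the terminal methylene carbon. O2 is bonded to C5, which carries S9 through a double bond and also an unlabelled sulfur atom bearing a para-nitrophenyl ring.

The step drawn here, read from left to right, is a [3,3] rearrangement of an O-allylic thiono compound to the S-allylic thiolo compound, drawn as one step.

Which bonds are made and lost outright? S9-C6 forms, a new bond between the doubly bonded sulfur and the terminal methylene carbon. O2-C3 breaks, and that cuts the allyl group from oxygen.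

What becomes of the bonds at C5 and along the chain of three carbons? C5-O2 rises to a double bond and S9-C5 drops to a single bond. In the chain, C3-C7 rises to a double bond and C7-C6 drops to a single bond.

What stands at these atoms in the product? C5 is now a carbonyl carbon with O2 as its oxygen, placed between S9 and the sulfur atom that bears the aryl ring. The allyl group sits on S9 through C6, and C3 is the terminal methylene carbon.

What shape do the reacting atoms take at the saddle point? There they form a ring of six atoms, and the calculation finds a boat: they lie roughly as in the boat form of cyclohexane.

All barriers rest on electronic energies from B3LYP-D3(BJ)/def2-SVP; each barrier stands above the reactant at its lowest located minimum; a solvent model enters by single points alone, on the geometries optimised in the gas phase.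

The barrier of this step is 24.4 kcal/mol in the gas phase, 23.4 kcal/mol in a conductor-like polarizable continuum model of toluene: a change of -1.0 kcal/mol.

In the class as counted, 367 steps, the same change of medium shifts the barrier by -0.9 kcal/mol in the median, and by -1.3 kcal/mol to -0.3 kcal/mol in eight of ten; this step belongs to those counted and lies within that span.

With a further step of the class in view, the class's rule gives that step's barrier in the conductor-like model of toluene as the one in the gas phase less 0.9 kcal/mol; the margin that goes with the estimate is 0.6 kcal/mol, the span's greatest distance from the median; no error of a continuum model is in that margin, only the spread of the shift; with 0.6 kcal/mol of margin on 0.9 kcal/mol, eight cases of ten share the sign of the shift, while its size runs from -1.3 kcal/mol to -0.3 kcal/mol.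

For the step at hand, 24.4 kcal/mol less 0.9 kcal/mol gives 23.5 kcal/mol, while the conductor-like model of toluene gives 23.4 kcal/mol, a distance of 0.1 kcal/mol, inside the margin; with nothing taken off the gap would be 1.0 kcal/mol.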